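`O=C(C(F)(F)F)[C:6]1=[CH:1][CH2:2][CH2:9]1>>O=C(C(F)(F)F)[C:6]([CH:1]=[CH2:2])=[CH2:9]`

`COc1ccc([C:6]2=[CH:1][CH2:2][CH2:9]2)cc1>>COc1ccc([C:6]([CH:1]=[CH2:2])=[CH2:9])cc1`

Each of the two reactions drawn here, read from left to right, is an electrocyclic ring opening of a cyclobutene.

The single change between the two structures is the group on C6. The trifluoroacetyl member carries a ketone there, its carbonyl carbon bonded to C6 and to a trifluoromethyl group. The 4-methoxyphenyl member carries a benzene ring there, joined to C6 through one ring carbon, with a methoxy group on the ring carbon opposite. The rest of the two drawings is identical. Each starting molecule contains a four-membered carbon ring with one double bond. Going round that ring, the atoms are C6, C1, C2 and C9: C6 and C1 are the doubly bonded pair, and C2 and C9 are methylene carbons.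

In both reactions C2-C9 breaks, and no bond forms between atoms that were apart. C1-C6 drops to a single bond. C2-C1 rises to a double bond, and C6-C9 rises to a double bond.

C6 is neither end of the breaking bond, but it is bonded directly to C9, so the changed group stands next to an atom that loses a bond. Each product is an open-chain diene, with C2 and C9 as its methylene ends and the group on C6, an inner carbon of the chain.

The kind of energy and the medium stay the same throughout: electronic energy, in the gas phase; one set of geometries, from B3LYP-D3(BJ)/def2-SVP, serves both levels; at 1.0 kcal/mol or less a gap counts as too close to call; for either member a barrier is the height above the reactant at its lowest located minimum.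

At B3LYP/def2-SVP one finds a barrier of 34.9 kcal/mol for the trifluoroacetyl member and of 36.3 kcal/mol for the 4-methoxyphenyl member; the trifluoroacetyl member's is the lower by 1.4 kcal/mol.

At B3LYP-D3(BJ)/def2-SVP the barrier is 34.1 kcal/mol for the trifluoroacetyl member and 35.6 kcal/mol for the 4-methoxyphenyl member: the trifluoroacetyl member has the lower one, by 1.5 kcal/mol.

The barriers move by -0.8 kcal/mol for the trifluoroacetyl member and by -0.7 kcal/mol for the 4-methoxyphenyl member between B3LYP/def2-SVP and B3LYP-D3(BJ)/def2-SVP; the gap, the 4-methoxyphenyl member's barrier less the trifluoroacetyl member's, goes from +1.4 kcal/mol to +1.5 kcal/mol: a move of 0.1 kcal/mol.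

Over 177 counted pairs, made of 120 reactions of this class, by size, the median move is 0.7 kcal/mol for a barrier and 0.1 kcal/mol for a gap, and eight gaps of ten move by 0.8 kcal/mol or less; counted over the 113 pairs whose gap is called at B3LYP/def2-SVP: the same order at B3LYP-D3(BJ)/def2-SVP in 107, the other order in none, too close to call in 6; this pair is one of those counted.

For a further pair of this class, what the gap is at B3LYP/def2-SVP serves as the estimate at B3LYP-D3(BJ)/def2-SVP, and 0.8 kcal/mol is what eight of ten keep within; the barriers themselves move at least twice as far: 0.7 kcal/mol in the median against 0.1 kcal/mol; these numbers are on the change of level alone, not on how true either level is.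

The gap of this pair moves by 0.1 kcal/mol, which lies within the 0.8 kcal/mol of eight in ten; the trifluoroacetyl member has the lower barrier at B3LYP/def2-SVP and at B3LYP-D3(BJ)/def2-SVP alike: the order holds.

How often such an estimate holds was counted on some computed cases of the class; for further cases it may hold less often.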